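The bonds to be made and broken stand in the drawing `C[B:1](C)[CH2:3]/[CH:6]=[CH:8]/Cc1ccccc1>>C[B:1](C)[C@H:8](Cc1ccccc1)[CH:6]=[CH2:3]`: B1-C8 forms and B1-C3 breaks. The step drawn here, read from left to right, is a 1,3-borotropic shift of an allylboron compound. The molecule on the left, `C[B:1](C)[CH2:3]/[CH:6]=[CH:8]/Cc1ccccc1`, is a neutral open chain with a three-coordinate boron atom: B1 carries two methyl groups and is bonded to the methylene carbon C3. C3 is joined to C6 by a single bond, and C6 and C8 share a double bond drawn with the E configuration, each of these two carbons bearing one hydrogen. C8 also bears a benzyl group, whose methylene carbon is linked to an unsubstituted phenyl ring. The molecule on the right, `[CH2:3]=[CH:6][C@@H:8](Cc1ccccc1)[B:1](C)C`, has B1 on C8, and C8 there holds four different partners: B1, C6, the benzyl group and one hydrogen. C8 is drawn as a stereocentre of one defined configuration, and the left-hand molecule has no such centre. C3-C6 rises to a double bond and C6-C8 drops to a single bond. C3 is now a methylene end, bonded to C6 alone among the heavy atoms. Reaction energies are differences between the reactant and the product, each at its lowest located minimum; the geometries come from B3LYP-D3(BJ)/def2-SVP and stay the same at both levels; the energies are electronic, in the gas phase. This step's reaction energy is 5.0 kcal/mol at B3LYP/def2-SVP and 2.1 kcal/mol at B3LYP-D3(BJ)/def2-SVP, a shift of -2.9 kcal/mol. In this class, with 211 steps counted, the median shift is -1.9 kcal/mol and eight of ten fall between -2.9 kcal/mol and -0.8 kcal/mol; among those counted, this step lies at the lower end of that span. For a further step of this class, the reaction energy at B3LYP-D3(BJ)/def2-SVP is estimated as the one at B3LYP/def2-SVP less 1.9 kcal/mol, with a margin of 1.1 kcal/mol, that span's farthest reach from its median; such a margin covers the move from one level to the other and says nothing of the error left at the second. On this step: 5.0 kcal/mol less 1.9 kcal/mol gives 3.1 kcal/mol, against 2.1 kcal/mol at B3LYP-D3(BJ)/def2-SVP, 1.0 kcal/mol away, inside the margin.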